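`CC(=O)[N:7]=[S@@:8](c1cccc(C#N)c1)[CH2:5][CH:3]=[CH2:6]`

An acetyl group sits on N7 and a cyanophenyl ring on S8 in the reaction `CC(=O)[N:7]=[S@@:8](c1cccc(C#N)c1)[CH2:5][CH:3]=[CH2:6]>>CC(=O)[N:7]([CH2:6][CH:3]=[CH2:5])[S:8]c1cccc(C#N)c1`. As drawn, from left to right, this step is a [2,3] rearrangement of an allyl sulfilimine to an N-allyl sulfenamide. The reactant, `[CH2:6]=[CH:3][CH2:5][S@@:8](=[N:7]C(C)=O)c1cccc(C#N)c1`, has three neighbours on S8: N7 through a double bond, a ring carbon of the aryl group, and the methylene carbon C5. The cyano group stands meta to the sulfur on that ring. S8 is drawn with a defined configuration. The acetyl group is joined to N7 through its carbonyl carbon. C5 is bonded to C3, and C3 carries a double bond to the terminal methylene carbon C6. The product, `[CH2:5]=[CH:3][CH2:6][N:7]([S:8]c1cccc(C#N)c1)C(C)=O`, has three single bonds at N7: to the acetyl carbon, to S8 and to C6. S8 has two neighbours on this side, N7 and the ring carbon, and its drawing carries no configuration mark. C6 is a methylene carbon here, bonded to N7 and C3, while C5 is the terminal methylene carbon, double-bonded to C3. C6-N7 is the new bond on the product side, and C5-S8 is lost. C3-C5 rises to a double bond, and C6-C3 drops to a single bond. The bond between nitrogen and sulfur is drawn double on the left and single on the right. A reaction energy is the difference between the reactant and the product, each at its lowest located minimum; one set of geometries, optimised at B3LYP-D3(BJ)/def2-SVP, serves both levels; electronic energies in the gas phase are used throughout. For this step the calculation gives a reaction energy of -25.4 kcal/mol at M06-2X/def2-TZVP and of -24.0 kcal/mol at ωB97M-V/def2-TZVP: a shift of +1.4 kcal/mol. For this class (70 counted steps), the same change of level shifts the reaction energy by +1.2 kcal/mol in the median, by +0.4 kcal/mol to +1.8 kcal/mol in eight of ten; this step is among those counted and lies inside that span. Given a further step of the class, its reaction energy at M06-2X/def2-TZVP plus 1.2 kcal/mol stands for the one at ωB97M-V/def2-TZVP, give or take 0.8 kcal/mol (how far that span reaches from its median); that margin is on the change of level alone; 0.8 kcal/mol of margin on a median of 1.2 kcal/mol is more than half: what carries to a further step is the direction of the shift more than its size. This step by the rule: -25.4 kcal/mol plus 1.2 kcal/mol comes to -24.2 kcal/mol; the value computed at ωB97M-V/def2-TZVP is -24.0 kcal/mol, 0.2 kcal/mol away, inside the margin; if the 1.2 kcal/mol is left out, the gap comes to 1.4 kcal/mol.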